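The forecaster had the structures, the bonds that change, the level, the medium and what was asked: a boat transition state for one step. It could see no number of any kind.

The step as drawn is `CNC(=O)[C:8]([CH2:4][O:6][CH:5]=[CH2:1])=[CH2:7]>>CNC(=O)[C:8](=[CH2:4])[CH2:7][CH2:1][CH:5]=[O:6]`.

As drawn, from left to right, this step is a Claisen-type [3,3]-sigmatropic rearrangement of an allyl vinyl or allyl aryl ether, sulfide or amine.

What can be read from the drawing alone? C1 and C5 are the vinyl carbons, and C5 carries O6. O6 is joined to C4, C4 to C8, and C8 is double-bonded to C7. The amide group sits on C8. The atoms C1, C5, O6, C4, C8 and C7 make a chain of six, so joining its ends closes a ring. C1-C7 forms and O6-C4 breaks, while C5-O6 and C4-C8 rise to double bonds and C1-C5 and C8-C7 drop to single bonds.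

What could a barrier rest on with only this in hand? The forecaster judged that the amide group on C8 would lie away from both bond-changing ends and would change the barrier only modestly. It reasoned that a boat should cost some energy relative to a chair because C5 and C8 would face each other eclipsed. The forecaster concluded that the barrier should land somewhat above that of a chair for a parent-like ether.

And the geometry? The forecaster pictured a loose transition state, and it expected the boat to be slightly looser than a chair. The forecaster reasoned that the breaking carbon-oxygen bond should be somewhat further advanced than the forming carbon-carbon bond because the polar oxygen would stabilise partial charge separation. The forecaster judged that neither bond should be clearly past the midpoint of its change and that the transition state should be central.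

Now the calculation. Is there one saddle point that links these two ends? The optimised structure has a single imaginary frequency of 427i cm-1, and along the path the bonds change in one stage. The calculated transition state is a boat, and the reacting atoms form a ring of six atoms. Which bonds carry the motion across it? C1-C7 makes up 48% of the stretching of the two forming and breaking bonds in the imaginary mode, and O6-C4 makes up 52% of the stretching of the two forming and breaking bonds in the imaginary mode.

How far has the breaking bond stretched? The reactant has O6-C4 measuring 1.43 Å at the reactant end of the path. The saddle point has O6-C4 measuring 1.97 Å at the transition state. The forecast of 1.98 Å for O6-C4 was 0.01 Å too long, which counts as a hit.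

And the forming bond? The same structure has C1-C7 measuring 2.41 Å. For this distance, the forecast of 2.28 Å for C1-C7 was 0.13 Å too short, which counts as a hit. Next comes C1-C7 measuring 1.55 Å at the product end of the path.

Lengths leave a question open, and a second measure is needed. By bond order is meant the Wiberg bond order in the IAO basis, by charge the IAO charge, at B3LYP-D3(BJ)/def2-SVP. The saddle point carries C1-C7 with a bond order of 0.30 at the transition state and O6-C4 with a bond order of 0.40. Along the chain come C5-O6 with a bond order of 1.40 and C4-C8 with a bond order of 1.38. Next stand C1-C5 with a bond order of 1.53 and C8-C7 with a bond order of 1.48. C1-C7 stands at 31% of its change in bond order, and O6-C4 stands at 57% of its change in bond order. On average the two forming and breaking bonds stand at 44% of their change in bond order.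

Where does that place the saddle point along the path? The blind forecast that the transition state would be central holds: this is a central transition state.

Two energies remain to be asked for: what separates the two ends, and how high the climb is. For both, the level is ωB97M-V/def2-TZVP//B3LYP-D3(BJ)/def2-SVP in the gas phase and the energies are given in electronic energy with zero-point energy, unless something else is named; a barrier is counted from the minimum at the reactant end of the path. The step comes with a -18.4 kcal/mol reaction energy in electronic energy with zero-point energy between the minima at the two ends of the path at ωB97M-V/def2-TZVP//B3LYP-D3(BJ)/def2-SVP in the gas phase. For the climb, the calculation gives a barrier of 33.9 kcal/mol in electronic energy with zero-point energy above the minimum at the reactant end of the path at ωB97M-V/def2-TZVP//B3LYP-D3(BJ)/def2-SVP in the gas phase. The blind forecast of 34.0 kcal/mol for the barrier in electronic energy with zero-point energy above the minimum at the reactant end of the path at ωB97M-V/def2-TZVP//B3LYP-D3(BJ)/def2-SVP in the gas phase was 0.1 kcal/mol too high, which counts as a hit.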